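`F[C:4]F.F[C:7]1=[CH:6]CCCC1>>F[C:4]1(F)[C@:7]2(F)CCCC[C@H:6]12`

`F[C:4]F.FC(F)(F)[C:7]1=[CH:6]CCCC1>>FC(F)(F)[C@:7]12CCCC[C@H:6]1[C:4]2(F)F`

As drawn, from left to right, either reaction is an addition of a singlet carbene to an alkene (cyclopropanation).

The one change between the two structures is the group on C7: the fluoro member carries a single fluorine atom there, and the trifluoromethyl member carries a trifluoromethyl group, attached through its own carbon. The carbene is the same in both reactions: difluorocarbene, whose carbon C4 holds two fluorines and has two bonds. The alkene partner is a cyclohexene, a six-membered ring with its double bond between C7 and C6. C6 carries one hydrogen, and the other four ring atoms are methylene carbons that take no part in the bond changes. In both reactions two bonds form, C4-C7 and C4-C6, and no bond breaks. The C7-C6 double bond drops to a single bond. The changed group sits directly on a reacting atom: C7 takes one of the new bonds, and C6 is its neighbour. Each product is a three-membered ring of C4, C6 and C7, fused to the six-membered ring along C7-C6. C4 keeps its two fluorines, C6 keeps its hydrogen, and C7 keeps the group that differs between the members.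

Electronic energy and the gas phase apply to every barrier here; a gap is called only where it is larger than 1.0 kcal/mol; one set of geometries, from B3LYP-D3(BJ)/def2-SVP, serves both levels; the two barriers have the same kind of zero: the separated molecules. At M06-2X/def2-TZVP the barrier is 4.8 kcal/mol for the fluoro member and 7.9 kcal/mol for the trifluoromethyl member; the gap is 3.1 kcal/mol, and the lower barrier is the fluoro member's. The fluoro member's barrier stands at 6.7 kcal/mol and the trifluoromethyl member's at 9.8 kcal/mol at ωB97M-V/def2-TZVP, a gap of 3.1 kcal/mol with the fluoro member as the lower. From M06-2X/def2-TZVP to ωB97M-V/def2-TZVP the fluoro member's barrier moves by +1.9 kcal/mol and the trifluoromethyl member's by +1.9 kcal/mol; the gap, the trifluoromethyl member's barrier less the fluoro member's, stays at +3.1 kcal/mol: unchanged to the tenth. For the 104 pairs counted in this class, which 75 reactions make up, the median size of a barrier's move is 2.3 kcal/mol, that of a gap's move 0.1 kcal/mol; 0.2 kcal/mol or less is the move of eight gaps in ten; the order that is called at M06-2X/def2-TZVP, in 74 pairs, stands at ωB97M-V/def2-TZVP in 69, is turned round in none and is too close to call in 5; the count takes in this pair too. For a further pair of this class, the gap at M06-2X/def2-TZVP carries over to ωB97M-V/def2-TZVP as it is, within 0.2 kcal/mol in eight cases of ten; against a gap's 0.1 kcal/mol, a barrier's own median move is 2.3 kcal/mol: twice as much or more; these numbers leave aside how near either level comes to the truth. For this pair the gap's move is 0.0 kcal/mol: within the 0.2 kcal/mol that covers eight cases of ten; the order of the two holds, with the fluoro member the lower at M06-2X/def2-TZVP as at ωB97M-V/def2-TZVP.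

How often such an estimate holds was counted on some computed cases of the class; for further cases it may hold less often.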